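`C=[C:4]=[CH2:6].C[N:1](O)[C:8]#N`

As drawn, N1 bears three groups and no hydrogen: a methyl group, a hydroxyl group and the cyano group, whose carbon is C8. The other partner is allene, three carbons in a row joined by two double bonds. C4 is the central carbon and has no hydrogen; C6 is one of the two methylene ends. The reaction is `C=[C:4]=[CH2:6].C[N:1](O)[C:8]#N>>C=[C:4]([CH2:6][C:8]#N)[N:1](C)O`. Comparing the two sides, the cyano group leaves N1 and ends up on C6, while N1 ends up on C4. The methyl and hydroxyl groups stay on N1 on both sides, and C8 keeps its triple bond to the cyano nitrogen. In the product, C4 keeps its double bond to the unlabelled methylene carbon, and C6 has become a methylene group between C4 and C8. Two bonds form, C6-C8 and N1-C4. One bond breaks, N1-C8. C4-C6 drops to a single bond. At the transition state, N1, C4, C6 and C8 make up a ring of four atoms.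

The forecaster reasoned that the central carbon C4 would be the electrophilic site. It judged that the lone pair on N1 would be diminished by the cyano and hydroxyl groups but still usable. That lone pair should then attack C4, which would start the path with N1-C4. The attack was thought to push electron density onto C6, and the forecaster expected C6 to reach toward C8. The cyano group should be a good migrating group, because its triple bond could accept electron density at carbon. The forecaster concluded that N1-C4 would change before N1-C8. One would expect a path in two stages of nitrogen attack and then cyano transfer. The transition state should be central, with N1-C4 well along and the cyano group only starting to migrate. The forecaster argued that the electrophilic centre and the mobile cyano group should reduce the barrier of a four-centre addition across an unactivated double bond.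

How high is the climb, where on the path does the saddle point lie, and how do the three bonds move relative to each other? The calculation follows the energy and the bonds N1-C4, C6-C8 and N1-C8 along the path. Unless something else is named, an energy here is an electronic energy at B3LYP-D3(BJ)/def2-SVP in the gas phase, and a barrier is counted from the complex of the two partners. The bond orders are of Wiberg's kind, in the IAO basis and the charges are IAO charges.

Near the start, the atoms of the future ring are the thing to look at. 2% into the stretch of the path in which the bonds change, the electronic energy at B3LYP-D3(BJ)/def2-SVP in the gas phase stands at 26.8 kcal/mol above the complex of the two partners; C6-C8 is 2.32 Å long (bond order 0.09), N1-C4 is 2.49 Å long (0.03), N1-C8 is 1.37 Å long (1.11).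

The next place to look is the saddle point. The transition state comes at 33% of the stretch of the path in which the bonds change. The climb to it comes out as a 48.6 kcal/mol barrier in electronic energy above the complex of the two partners at B3LYP-D3(BJ)/def2-SVP in the gas phase. Beside that figure stands a 52.9 kcal/mol barrier in electronic energy above the complex of the two partners at ωB97M-V/def2-TZVP//B3LYP-D3(BJ)/def2-SVP in the gas phase. The blind forecast of 37.0 kcal/mol for the barrier in electronic energy above the complex of the two partners at B3LYP-D3(BJ)/def2-SVP in the gas phase came out 11.6 kcal/mol too low. At the transition state, C6-C8 is further along than N1-C4, and at the transition state, C6-C8 is further along than N1-C8. As for the place of the saddle point on the path, the blind forecast that the transition state would be central does not hold: judged by how far the bond changes have come, the transition state is early.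

Do the bonds change together or one after the other? Each bond has its own midpoint on the path. C6-C8 is half changed at 29% of the stretch of the path in which the bonds change; N1-C4 is half changed at 44% of that stretch; N1-C8 is half changed at 58% of that stretch. The forecast that N1-C4 would start the path and lead at the transition state does not hold: C6-C8 is ahead of it. Along the path C6-C8 changes before N1-C8. On the shape of the path, the blind forecast that the path would run in two stages does not hold: along the path the bonds change in one stage. The forecast that N1-C4 would change before N1-C8 along the path has the numbers leaning in its favour: they put N1-C4 ahead of N1-C8, though not by enough on every measure for a firm call.

Now the same three bonds on the other side of the saddle point. 99% into the stretch of the path in which the bonds change, the electronic energy at B3LYP-D3(BJ)/def2-SVP in the gas phase stands at 10.9 kcal/mol below the complex of the two partners; C6-C8 is 1.48 Å long (bond order 1.03), N1-C4 is 1.44 Å long (0.98), N1-C8 is 2.17 Å long (0.11). The point at 99% of that stretch is not the path's end: its energy stands 20.3 kcal/mol above the minimum at the product end of the path. The calculation gives a reaction energy in electronic energy between the minima at the two ends of the path at B3LYP-D3(BJ)/def2-SVP in the gas phase that comes to -31.2 kcal/mol.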